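The groups on the reacting atoms can be read off the reaction as drawn: `CC[C@@:2]1(C2CCCC2)[CH2:4][C:1](=O)[O:9]1>>CC[C:2](C1CCCC1)=[CH2:4].O=[C:1]=[O:9]`. As drawn, from left to right, this step is a loss of carbon dioxide from a beta-lactone ([2+2] cycloreversion to an alkene). The reactant `CC[C@@]1(C2CCCC2)CC(=O)O1` is one molecule built on a four-membered ring of three carbons and one oxygen. In `CC[C@@:2]1(C2CCCC2)[CH2:4][C:1](=O)[O:9]1`, C2 is a ring carbon bearing an ethyl group and a cyclopentyl group, and it is drawn with a defined configuration. Its neighbour C4 is a ring methylene group with two hydrogens and no substituent. C1 is the carbonyl carbon of the ester group, and O9 is the ring oxygen that joins C1 to C2. The product side holds two molecules. The alkene `CC[C:2](C1CCCC1)=[CH2:4]` has C2 and C4 as its two double-bonded carbons: C4 is a methylene end, and C2 bears no stereo mark. The second molecule is carbon dioxide, `O=[C:1]=[O:9]`, in which C1 is bound to O9 and to the oxygen that was its carbonyl oxygen in the reactant. Two bonds of the ring break: C4-C1 and C2-O9. C4-C2 rises to a double bond, and O9-C1 rises to a double bond. A single level serves throughout, B3LYP-D3(BJ)/def2-SVP in the gas phase, for geometries and harmonic frequencies too; each reaction energy is the difference between the separate, relaxed molecules of the two sides: what the product side has, less what the reactant side has; in this class one molecule becomes two. A correction of -2.8 kcal/mol leads from this step's reaction energy of -4.5 kcal/mol in electronic energy to -7.3 kcal/mol with zero-point energy. The correction is a change in zero-point energy, the energy that every vibration keeps even at absolute zero: where one molecule splits, some of its vibrations turn into translation and rotation of the two parts, which takes from the product side's zero-point energy. Class aside, over 8,144 computed steps in which one molecule becomes two, none larger than 24 non-hydrogen atoms, the median of the corrections is -3.8 kcal/mol and four in five fall between -5.0 kcal/mol and -2.4 kcal/mol; where no class is known, take 3.8 kcal/mol off the electronic reaction energy and keep a margin of 1.4 kcal/mol. In this class by itself 172 steps are counted: a median correction of -2.6 kcal/mol, with four in five from -3.2 kcal/mol to -2.3 kcal/mol; this step lies inside that range. With the class known, take 2.6 kcal/mol off a further step's electronic reaction energy to get the one with zero-point energy, with a margin of 0.6 kcal/mol (how far that range reaches from its median); what the margin covers is the correction's spread, not the error of a reaction energy. For this step the count of molecules alone leads to -8.3 kcal/mol, the calculation to -7.3 kcal/mol: a gap of 1.0 kcal/mol, inside the count's margin of 1.4 kcal/mol. The class's rule on this step: -4.5 kcal/mol less 2.6 kcal/mol gives -7.1 kcal/mol, 0.2 kcal/mol from the computed -7.3 kcal/mol, inside the class's margin of 0.6 kcal/mol; here the class's rule comes nearer.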